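A: How high is the barrier for this ring to move?

B: Start from the drawing. `O=C1C(=O)N(Cc2cn([CH2:5][C:3](=O)[N:7]3[CH2:6][CH2:1][NH:9][CH2:2][CH2:8]3)nn2)c2c(Cl)ccc(Cl)c21`

A: Which atoms take part?

B: The moving part is the six-membered ring C1-C6-N7-C8-C2-N9, with N7 and N9 facing each other across it. N7 carries the carbonyl carbon C3, and C3 leads through the methylene C5 to a triazole ring and on to a chlorinated fused ring system. No bond forms or breaks: this is a piperazine ring leaving its chair. H9 on N9 is axial in the starting chair.

A: The forecaster reasoned that the methylene carbons set the main cost, through torsional eclipsing along C1-C6 and C2-C8. The forecaster then judged that the ring nitrogens carry fewer eclipsing partners, and placed both barrier and end energy somewhat below those of the all-carbon ring. N7 looked almost flat to the forecaster, its lone pair shared with the carbonyl at C3, and that flattened corner seemed already partway towards a twist form. The forecaster let the amide stay conjugated throughout, with C5 and its triazole chain simply following, well away from N9. The forecaster took the hydrogen on N9 to sit in the poorer chair orientation, which lifts the start a little and trims both energies. In the twist form the forecaster pictured that hydrogen less crowded, with small relief, and committed to a barrier resembling a half-chair.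

B: From the chair the ring goes over to a twist-boat. Energies are electronic, for the gas phase, and a barrier counts from the starting minimum. Behind the numbers is a neural network potential, OrbMol v2, built to match ωB97M-V/def2-TZVPD; only one starting conformer was followed.

A: What did the calculation give?

B: It gives a climb of 8.3 kcal/mol to the saddle point. The second minimum sits 5.1 kcal/mol above the first. The path also holds a barrier of 3.2 kcal/mol for the way back. The total pucker of the ring moves from 0.53 Å through 0.56 Å at the saddle point to 0.72 Å. At the saddle point the departure from flat about C3-N7 comes to about 5°. The opposite chair lies beyond this step and was left out.

A: And the forecast?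

B: On the barrier the forecaster said 9.0 kcal/mol, which is 0.7 kcal/mol too high. The guess for end minus start, 4.5 kcal/mol, lay 0.6 kcal/mol too low.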